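`C/N=[C:4]1\[CH:1]=[N:9][C:2]1(C)O`

C2-C4 breaks, and with it the ring of four atoms in `C/N=[C:4]1\[CH:1]=[N:9][C:2]1(C)O` opens to the chain `CN=[C:4]=[CH:1]/[N:9]=[C:2](\C)O`. As drawn, C1-C4 rises to a double bond, C1-N9 drops to a single bond, and C2-N9 rises to a double bond. No new bond is made between atoms that were apart. The labelled equation is `C/N=[C:4]1\[CH:1]=[N:9][C:2]1(C)O>>CN=[C:4]=[CH:1]/[N:9]=[C:2](\C)O`.

What has to be known before anything is said about time? How high is the barrier, in which kind of energy, and counted from where? On the convention: what follows is free energy (low modes after Grimme, 1 M) at ωB97M-V/def2-TZVP on geometries from B3LYP-D3(BJ)/def2-SVP in the gas phase wherever nothing else is named, with each barrier counted from the minimum at the reactant end of the path. For the ring opening the calculation finds a 32.9 kcal/mol barrier in free energy (low modes after Grimme, 1 M) above the minimum at the reactant end of the path at ωB97M-V/def2-TZVP//B3LYP-D3(BJ)/def2-SVP in the gas phase.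

What does such a height come to as a time? Two quantities are needed. A rate constant here is what transition state theory gives for a free-energy barrier at one stated temperature, for the gas phase. A half-life is the time after which half of the starting molecules are left at that rate constant. Only one molecule reacts, and no partner has to be found.

At the first temperature the theory returns an Eyring rate constant of 3.0 x 10^-8 s-1 at 353 K (80 °C), from the free energy (low modes after Grimme, 1 M) barrier carried to that temperature. This yields a half-life of 270.4 d at 353 K (80 °C), from the free energy (low modes after Grimme, 1 M) barrier carried to that temperature. That is a time counted in months. At the second temperature the result is an Eyring rate constant of 3.7 x 10^-6 s-1 at 393 K (120 °C), from the free energy (low modes after Grimme, 1 M) barrier carried to that temperature, which corresponds to a half-life of 2.1 d at 393 K (120 °C), from the free energy (low modes after Grimme, 1 M) barrier carried to that temperature. That is a time measured in days.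

How firmly can these times be held?

None of these times is sharper than the barrier behind it, and a barrier at this level may be off by 3 to 5 kcal/mol, which at room temperature is a factor of about 160 to 4,600 in rate.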